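`[CH3:3][OH:6].CC(=O)N(C)C(C)(C)[CH:9]=[O:8]>>[CH2:3]=[O:6].CC(=O)N(C)C(C)(C)[CH2:9][OH:8]`

`[CH3:3][OH:6].CC(C)(c1ccccn1)[CH:9]=[O:8]>>[CH2:3]=[O:6].CC(C)(c1ccccn1)[CH2:9][OH:8]`

The two reactions drawn here belong to one class: read from left to right, each is an uncatalysed transfer of two hydrogens from an alcohol to a carbonyl group.

A single group is exchanged between the two structures: an acetyl(methyl)amino group in the acetyl(methyl)amino member, a 2-pyridyl group in the 2-pyridyl member. Each reaction pairs methanol, whose carbon is C3 and whose oxygen is O6, with an aldehyde whose carbonyl carbon is C9 and whose carbonyl oxygen is O8. The carbon bonded to C9 is quaternary: besides C9 it bears two methyl groups and the exchanged group. That group stands on neither reacting atom but on the neighbour of C9. In the acetyl(methyl)amino member it is attached through its nitrogen, which also carries a methyl group and an acetyl group. In the 2-pyridyl member it is a six-membered ring attached through the ring carbon next to the ring nitrogen. The reacting atoms are the same in both members. H3, on C3, and H6, on O6, are the two hydrogens transferred: H3-C3 and O6-H6 break, while H3-C9 and H6-O8 form. C3-O6 rises to a double bond, and C9-O8 drops to a single bond. The products are formaldehyde and a primary alcohol in which C9 bears the former H3 and O8 bears the former H6.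

The energies in both media rest on the geometries optimised in the gas phase; a barrier means, for both members, the height above the separated molecules; at 1.0 kcal/mol or less a gap counts as too close to call; the numbers compared are electronic energies at B3LYP-D3(BJ)/def2-SVP. For the acetyl(methyl)amino member the barrier in the gas phase is 22.9 kcal/mol, for the 2-pyridyl member it is 19.7 kcal/mol: the 2-pyridyl member has the lower one, by 3.2 kcal/mol. In a conductor-like polarizable continuum model of acetonitrile the barrier is 28.0 kcal/mol for the acetyl(methyl)amino member and 22.5 kcal/mol for the 2-pyridyl member; the 2-pyridyl member's is the lower by 5.5 kcal/mol. From the gas phase to the conductor-like model of acetonitrile the acetyl(methyl)amino member's barrier moves by +5.1 kcal/mol and the 2-pyridyl member's by +2.8 kcal/mol: the gap (the 2-pyridyl member's barrier less the acetyl(methyl)amino member's) goes from -3.2 kcal/mol to -5.5 kcal/mol and so moves by 2.3 kcal/mol. For the 250 pairs counted in this class, which 226 reactions make up, the sizes of the moves have these medians: 2.4 kcal/mol for a barrier, 0.4 kcal/mol for a gap; for eight of ten gaps the move is 0.9 kcal/mol or less; of the 136 pairs whose gap is called in the gas phase, the order is kept in the conductor-like model of acetonitrile by 111, turned round by none and too close to call for 25; this pair is one of those counted. Should a further pair of this class come up, the gap in the gas phase carries over to the conductor-like model of acetonitrile as it is, within 0.9 kcal/mol in eight cases of ten; the barriers themselves move at least twice as far: 2.4 kcal/mol in the median against 0.4 kcal/mol; what is counted is how the change of medium carries through a pair, not the error of the continuum model. For this pair the gap's move is 2.3 kcal/mol: beyond the 0.9 kcal/mol of eight in ten; the pair's order holds: the 2-pyridyl member has the lower barrier in the gas phase and in the conductor-like model of acetonitrile.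

How often such an estimate holds was counted on some computed cases of the class; for further cases it may hold less often.

B3LYP-D3(BJ)/def2-SVP puts the gas-phase barriers too low: on the same geometries ωB97M-V/def2-TZVP gives 31.7 kcal/mol for the acetyl(methyl)amino member and 28.7 kcal/mol for the 2-pyridyl member.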